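Here is what we put on the board: `CC(C)Oc1cccc[n:8]1.[CH2:2]1[O:5][O:4]1>>CC(C)Oc1cccc[n+:8]1[O-:5].[CH2:2]=[O:4]`.

The forecaster thought that the lone pair on N8 would attack one oxygen of the ring and push into the antibonding orbital of the O5-O4 bond. As drawn, from left to right, this step is an oxidation of a pyridine at nitrogen to its N-oxide by a dioxirane. Partner A is `CC(C)Oc1cccc[n:8]1`, which bears N8, and partner B is `[CH2:2]1[O:5][O:4]1`, which bears C2, O4 and O5.

Let us read the drawing slowly. Partner A holds a six-membered ring, and its isopropoxy group hangs from the ring carbon next to the nitrogen. Partner B is a three-membered ring. On the drawing N8-O5 forms, while O5-O4 and O5-C2 break, and O4-C2 rises to a double bond.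

Now we go back to the forecaster and the substituent. The forecaster reasoned that the isopropoxy group might push some density through the ring toward nitrogen. It reasoned that the oxygen on the ring carbon would also withdraw inductively, and that the branched chain would stand in the way of the incoming ring. The forecaster concluded that N8 should be a somewhat weaker nucleophile than the nitrogen of plain pyridine. It expected a barrier a little above that of plain pyridine. It also judged that the weak oxygen-oxygen bond should keep the ring a strong oxygen donor.

What about the position of the transition state? The step should give off much energy as the ring opens and a strong carbonyl bond forms, so the transition state should come early. The forecaster pictured N8-O5 still long at that point. It pictured O5-O4 stretched only moderately beyond its length in the intact ring.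

We now turn to the calculation and take the drawn bonds one at a time, beginning with the oxygen-oxygen bond. The optimised path gives O5-O4 at 1.49 Å at the reactant end of the path and O5-O4 at 1.93 Å at the transition state. The forecast of 1.78 Å for O5-O4 is 0.15 Å shorter than the calculated value and counts as a hit.

For the new bond we have N8-O5 at 1.28 Å at the product end of the path and N8-O5 at 1.79 Å at the transition state. On the nitrogen side, the forecast of 2.00 Å for N8-O5 is 0.21 Å longer than the calculated value.

The third bond on our list carries O5-C2 at 1.38 Å at the reactant end of the path and O5-C2 at 1.44 Å at the transition state.

We move to bond orders, and charges are IAO charges and bond orders are Wiberg bond orders in the IAO basis, at B3LYP-D3(BJ)/def2-SVP. We read an N8-O5 bond order of 0.50 at the transition state, an O5-O4 bond order of 0.45 and an O5-C2 bond order of 0.85. N8-O5 has covered 40% of the way to its product bond order, and O5-O4 has covered 55% of the way to its product bond order. O5-C2 has covered 12% of the way to its product bond order. The three forming and breaking bonds have made 36% of their change in bond order on average. On the position of the saddle point along the path, the blind forecast that the transition state would be early holds: the transition state is early.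

What carries the molecules across that saddle? The calculation finds a single imaginary frequency of 429i cm-1. N8-O5 makes up 54% of the stretching of the three forming and breaking bonds in the imaginary mode, and O5-O4 makes up 38% of the stretching of the three forming and breaking bonds in the imaginary mode. O5-C2 makes up 8% of the stretching of the three forming and breaking bonds in the imaginary mode. Along the path the bonds change in one stage.

Where does the charge go? We compare the two possible pairings of filled and empty orbitals. The gap from the HOMO of partner B to the LUMO of partner A at B3LYP-D3(BJ)/def2-SVP, 6.9 eV, is larger than the gap from the HOMO of partner A to the LUMO of partner B at B3LYP-D3(BJ)/def2-SVP, 5.6 eV. Partner A has given up 0.45 e of charge at the transition state.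

That leaves the energies, so we clear a corner of the board for them. Unless something else is named, an energy here is an electronic energy at ωB97M-V/def2-TZVP on geometries from B3LYP-D3(BJ)/def2-SVP in the gas phase and a barrier is counted from the complex of the two partners.

Splitting the saddle point into its two distorted partners, the 4.6 kcal/mol of electronic energy to distort partner A, the 30.4 kcal/mol of electronic energy to distort partner B and the electronic interaction energy of -25.3 kcal/mol between them add up to the barrier of 9.7 kcal/mol in electronic energy above the separated molecules at B3LYP-D3(BJ)/def2-SVP in the gas phase.

For the step from end to end, we write down a -21.2 kcal/mol reaction energy between the minima at the two ends of the path, in electronic energy at ωB97M-V/def2-TZVP//B3LYP-D3(BJ)/def2-SVP in the gas phase.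

The last entry on the board is a 27.2 kcal/mol barrier above the complex of the two partners, in electronic energy at ωB97M-V/def2-TZVP//B3LYP-D3(BJ)/def2-SVP in the gas phase. The blind forecast of 13.0 kcal/mol for the barrier in electronic energy above the complex of the two partners at ωB97M-V/def2-TZVP//B3LYP-D3(BJ)/def2-SVP in the gas phase lies 14.2 kcal/mol under the calculated value.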